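`CO[CH:9]=[C:1]=O.CC(C)(C)OC[CH:6]=[O:2]>>CO[C@@H:9]1[C:1](=O)[O:2][C@H:6]1COC(C)(C)C`

`O=[C:1]=[CH:9]F.CC(C)(C)OC[CH:6]=[O:2]>>CC(C)(C)OC[C@H:6]1[C@H:9](F)[C:1](=O)[O:2]1`

As drawn, from left to right, either reaction is a [2+2] cycloaddition of a ketene with a carbonyl compound to a beta-lactone.

The methoxy member and the fluoro member share the same aldehyde, tert-butoxyacetaldehyde. Its carbonyl group joins C6 to O2, and C6 carries a methylene group linked through oxygen to a tert-butyl group. Each ketene has the same core: C9 is double-bonded to C1, and C1 is double-bonded to an oxygen atom that takes on no new partner. In both reactions two bonds form, C9-C6 and C1-O2. No bond is drawn as breaking: C9-C1 drops to a single bond, and C6-O2 drops to a single bond. The one group that is changed stands on C9, an atom that gains a bond: the methoxy member has a methoxy group there, attached through its oxygen, and the fluoro member has a fluorine atom. Each product contains a four-membered lactone ring of three carbon atoms and one oxygen atom. In that ring, C1 is bonded to O2 and C9 and retains its exocyclic carbonyl oxygen. C9 bears the methoxy group or the fluorine atom, and C6 bears the tert-butoxymethyl side chain.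

Either member's barrier starts from the separated molecules; two barriers that lie 1.0 kcal/mol or less apart count as too close to call; the barriers are told in electronic energy, all of them at B3LYP-D3(BJ)/def2-SVP; each structure is the one optimised in the gas phase, and the solvent model is laid on it by a single point.

In the gas phase, the methoxy member has a barrier of 7.5 kcal/mol and the fluoro member one of 7.3 kcal/mol: the two lie 0.2 kcal/mol apart, too close to call.

In a conductor-like polarizable continuum model of acetonitrile one finds a barrier of 7.9 kcal/mol for the methoxy member and of 6.5 kcal/mol for the fluoro member: the two lie 1.4 kcal/mol apart, and the fluoro member has the lower barrier.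

From the gas phase to the conductor-like model of acetonitrile the methoxy member's barrier moves by +0.4 kcal/mol and the fluoro member's by -0.8 kcal/mol; taken as the fluoro member's barrier less the methoxy member's, the gap is -0.2 kcal/mol in the gas phase and -1.4 kcal/mol in the conductor-like model of acetonitrile, a move of 1.2 kcal/mol.

Over 455 counted pairs, made of 355 reactions of this class, the median size of a barrier's move is 0.9 kcal/mol, that of a gap's move 0.7 kcal/mol; 1.5 kcal/mol or less holds for eight of ten gaps; the order that is called in the gas phase, in 332 pairs, stands in the conductor-like model of acetonitrile in 306, is turned round in 5 and is too close to call in 21; the count holds this pair too.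

If a further pair of this class is in question, carry the gap over from the gas phase to the conductor-like model of acetonitrile unchanged and allow 1.5 kcal/mol, which covers eight cases of ten; a barrier by itself moves by 0.9 kcal/mol in the median, more than a gap (0.7 kcal/mol) but less than twice as far; what is counted is how the change of medium carries through a pair, not the error of the continuum model.

This pair's gap moves by 1.2 kcal/mol, within the 1.5 kcal/mol that eight of ten keep; too close to call in the gas phase, the pair's order is called in the conductor-like model of acetonitrile: the fluoro member has the lower barrier.

How often such an estimate holds was counted on some computed cases of the class; for further cases it may hold less often.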